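Here is the step, and you start with the groups on its reacting atoms: `N#Cc1ccc(/[CH:4]=[CH:3]/[O:6][CH2:8][C:7]#[CH:2])cc1>>N#Cc1ccc([C@H:4]([CH:2]=[C:7]=[CH2:8])[CH:3]=[O:6])cc1`. As drawn, from left to right, this step is a propargyl Claisen-type [3,3]-sigmatropic rearrangement to an allene. What do you have on the left? An ether: O6 links the alkene carbon C3 to the methylene carbon C8. C3 bears one hydrogen and is double-bonded to C4, and that double bond is drawn E, with O6 and the aromatic ring on opposite sides. C4 bears one hydrogen and a phenyl ring with a cyano group para to C4. C8 is joined to C7, and C7 is triple-bonded to C2, the alkyne end, which bears one hydrogen. And on the right? One molecule with an aldehyde and an allene on the same carbon: C4 is a stereocentre, drawn with one defined configuration, and it bears hydrogen, the aromatic ring, the aldehyde carbon C3 and the allene carbon C2. The allene runs from C2 through C7 to a methylene end at C8. Which bonds differ? C4-C2 forms and O6-C8 breaks. C3-O6 rises to a double bond, C4-C3 drops to a single bond and C8-C7 rises to a double bond. C7-C2, triple on the left, is double on the right. One set of geometries, optimised at B3LYP-D3(BJ)/def2-SVP, serves both levels; reaction energies are differences between the reactant and the product, each at its lowest located minimum; the comparison is of electronic energies in the gas phase. The reaction energy of this step is -15.0 kcal/mol at M06-2X/def2-TZVP, -18.9 kcal/mol at ωB97M-V/def2-TZVP, a shift of -3.9 kcal/mol. In this class, with 197 steps counted, shifts run from -3.8 kcal/mol to -2.7 kcal/mol in eight cases of ten, with a median of -3.1 kcal/mol; among those counted, this step lies under that span. With a further step of this class in hand, the class's rule gives its reaction energy at ωB97M-V/def2-TZVP as the one at M06-2X/def2-TZVP less 3.1 kcal/mol; the margin is 0.7 kcal/mol (how far the span above reaches from its median); the margin tells how well the one level can stand in for the other in this class, not how accurate either is. For this step the rule yields -15.0 kcal/mol less 3.1 kcal/mol, that is -18.1 kcal/mol, against -18.9 kcal/mol at ωB97M-V/def2-TZVP; the difference, 0.8 kcal/mol, is outside the margin.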